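`CC(C)[C:8]([CH-:9][N+:6]#[C:10]C)=[C:3](C)[CH3:2]>>CC(C)/[C:8](=[CH:9]/[N:6]=[CH:10]/C)[C:3](C)=[CH2:2]`

`C[C:10]#[N+:6][CH-:9][C:8](Oc1ccccc1)=[C:3](C)[CH3:2]>>C/[CH:10]=[N:6]/[CH:9]=[C:8](/Oc1ccccc1)[C:3](C)=[CH2:2]`

Each of the two reactions drawn here, read from left to right, is a [1,6] shift of hydrogen from a methyl group, cis to the dipole on the far carbon of the vinyl group, to the nitrile carbon of a C-vinyl nitrile ylide, giving a 2-azatriene.

What stays the same in the isopropyl member and the phenoxy member is the whole reacting skeleton. Each starts as a nitrile ylide: C10 carries a methyl group and is triply bonded to the positively charged N6, and N6 is joined to C9, a CH carbon with the formal negative charge. C9 is attached to C8, and C8 is double-bonded to C3. C3 carries two methyl groups, and one of them, C2, holds the hydrogen H2 that moves. The atoms of interest run in one line: C2, C3, C8, C9, N6, C10.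

In both members H2-C2 breaks and H2-C10 forms. In the same step C2-C3 rises to a double bond, C3-C8 drops to a single bond and C8-C9 rises to a double bond.

The one group that differs sits on C8. In the isopropyl member it is an isopropyl group, bound through its central carbon; in the phenoxy member it is a phenoxy group, bound through its oxygen. C8 is neither end of the hydrogen transfer: it stands next to C3, and C3 stands next to C2, the carbon that gives up H2. Between C8 and C10 lie C9 and N6.

The products are neutral open chains: the formal charges on N6 and C9 are gone, N6 is double-bonded to C10, and C10 bears the former H2 beside its methyl group, with the varied group still on C8.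

The numbers compared are electronic energies in the gas phase; a gap is called only where it is larger than 1.0 kcal/mol; both levels use one set of geometries, optimised at B3LYP-D3(BJ)/def2-SVP; either member's barrier starts from the reactant at its lowest located minimum.

At B3LYP-D3(BJ)/def2-SVP the calculation gives 10.2 kcal/mol for the isopropyl member and 13.4 kcal/mol for the phenoxy member: the two lie 3.2 kcal/mol apart, and the isopropyl member has the lower barrier.

At B3LYP-D3(BJ)/def2-TZVP the barrier is 11.4 kcal/mol for the isopropyl member and 14.6 kcal/mol for the phenoxy member, a gap of 3.2 kcal/mol with the isopropyl member as the lower.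

The barriers move by +1.2 kcal/mol for the isopropyl member and by +1.2 kcal/mol for the phenoxy member between B3LYP-D3(BJ)/def2-SVP and B3LYP-D3(BJ)/def2-TZVP: taken as the phenoxy member's barrier less the isopropyl member's, the gap is +3.2 kcal/mol before the change and after, the same to the tenth.

Across 162 counted pairs of 148 reactions in this class, the sizes of the moves have these medians: 1.3 kcal/mol for a barrier, 0.3 kcal/mol for a gap; for eight of ten gaps the move is 0.6 kcal/mol or less; 55 of the pairs have a gap that is called at B3LYP-D3(BJ)/def2-SVP: at B3LYP-D3(BJ)/def2-TZVP the order is kept in 46 of these, turned round in none and too close to call in 9; this pair is among those counted.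

When a further pair of the class is taken up, the gap at B3LYP-D3(BJ)/def2-TZVP is estimated as the gap at B3LYP-D3(BJ)/def2-SVP, plus or minus 0.6 kcal/mol in eight cases of ten; a barrier by itself moves by 1.3 kcal/mol in the median, at least twice as far as a gap (0.3 kcal/mol); these numbers leave aside how near either level comes to the truth.

Here the gap moves by 0.0 kcal/mol, which is within the allowance of 0.6 kcal/mol; the isopropyl member has the lower barrier at B3LYP-D3(BJ)/def2-SVP and at B3LYP-D3(BJ)/def2-TZVP alike: the order holds.

How often such an estimate holds was counted on some computed cases of the class; for further cases it may hold less often.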